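`O=C(C(F)(F)F)[C@@H:9]1[CH2:4][C@@H:11]2[CH:6]=[CH:2][C@H:3]1[CH:8]=[CH:7]2>>O=C(C(F)(F)F)[CH:9]=[CH2:4].[cH:11]1[cH:6][cH:2][cH:3][cH:8][cH:7]1`

`N#Cc1ccc([C@@H:9]2[CH2:4][C@H:11]3[CH:6]=[CH:2][C@@H:3]2[CH:8]=[CH:7]3)cc1>>N#Cc1ccc([CH:9]=[CH2:4])cc1.[cH:11]1[cH:6][cH:2][cH:3][cH:8][cH:7]1`

The two reactions drawn here belong to one class: read from left to right, each is a retro-Diels-Alder loss of an alkene from a bicyclooctadiene to an arene.

The single change between the two structures is the group on C9: the trifluoroacetyl member carries a trifluoroacetyl group there, the 4-cyanophenyl member a 4-cyanophenyl group. Each reactant is a bicyclooctadiene whose bridgeheads, C11 and C3, are linked by three two-carbon bridges. Two of these bridges hold the double bonds C6-C2 and C8-C7. The third is saturated and runs from C11 through C4, a methylene, to C9, which bears one hydrogen and the group.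

In both members, C11-C4 and C3-C9 break: these are the two bonds that tie the saturated bridge to the bridgeheads. No new bond joins atoms that were apart in the reactant. C9-C4 rises to a double bond, and C11, C6, C2, C3, C8 and C7 become a benzene ring.

The group sits directly on C9, an atom that loses its bond to C3. In the trifluoroacetyl member, the atom attached to C9 is a carbonyl carbon, which also bears the trifluoromethyl group. In the 4-cyanophenyl member, it is a carbon of a benzene ring, with the cyano group para to it.

Both members give benzene. The other product is an alkene with the group still on C9: a vinyl ketone bearing a trifluoromethyl group in the trifluoroacetyl member, and a styrene bearing a para cyano group in the 4-cyanophenyl member.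

The geometries come from the gas phase for both media; the kind of energy and the level stay the same throughout: electronic energy, at B3LYP-D3(BJ)/def2-SVP; two barriers that lie 1.0 kcal/mol or less apart count as too close to call; for either member a barrier is the height above the reactant at its lowest located minimum.

In the gas phase the barrier is 18.2 kcal/mol for the trifluoroacetyl member and 22.6 kcal/mol for the 4-cyanophenyl member; the trifluoroacetyl member's is the lower by 4.4 kcal/mol.

In a conductor-like polarizable continuum model of acetonitrile one finds a barrier of 16.2 kcal/mol for the trifluoroacetyl member and of 21.5 kcal/mol for the 4-cyanophenyl member: the two lie 5.3 kcal/mol apart, and the trifluoroacetyl member has the lower barrier.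

From the gas phase to the conductor-like model of acetonitrile the trifluoroacetyl member's barrier moves by -2.0 kcal/mol and the 4-cyanophenyl member's by -1.1 kcal/mol; with its sign, as the 4-cyanophenyl member's barrier less the trifluoroacetyl member's, the gap reads +4.4 kcal/mol and then +5.3 kcal/mol: a move of 0.9 kcal/mol.

For the 130 pairs counted in this class, which 110 reactions make up, the median size of a barrier's move is 0.6 kcal/mol, that of a gap's move 0.3 kcal/mol; 0.8 kcal/mol or less is the move of eight gaps in ten; of the 61 pairs whose gap is called in the gas phase, the order in the conductor-like model of acetonitrile is the same in 59, the reverse in none and too close to call in 2; this pair is among those counted.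

Should a further pair of this class come up, the estimate of the gap in the conductor-like model of acetonitrile is the gap in the gas phase, to within 0.8 kcal/mol in eight cases of ten; the barriers themselves move at least twice as far: 0.6 kcal/mol in the median against 0.3 kcal/mol; what is counted is what the change of medium does to a pair's gap, not the error of the continuum model.

With 0.9 kcal/mol, the move of this pair's gap lies beyond the allowance of 0.8 kcal/mol; the pair's order holds: the trifluoroacetyl member has the lower barrier in the gas phase and in the conductor-like model of acetonitrile.

How often such an estimate holds was counted on some computed cases of the class; for further cases it may hold less often.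

Outside that comparison, on the same geometries, the more reliable ωB97M-V/def2-TZVP gives gas-phase barriers of 26.8 kcal/mol for the trifluoroacetyl member and 31.3 kcal/mol for the 4-cyanophenyl member.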